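In `c1ccc([C:1]#[N+:2][CH2-:7])cc1.C[C:5]#[C:4]c1ccoc1>>C[C:5]1=[C:4](c2ccoc2)[CH2:7][N:2]=[C:1]1c1ccccc1` the bonds to be made are C1-C5 and C7-C4, and nothing comes apart: no atom leaves either molecule. The step drawn here, read from left to right, is a 1,3-dipolar cycloaddition of a nitrile ylide to an alkyne. The ylide is a chain of three reacting atoms. C1 carries a phenyl ring and is drawn with a triple bond to N2, which carries the formal positive charge. N2 is joined in turn to C7, a methylene end with two hydrogens and the formal negative charge, and the molecule as a whole is neutral. The alkyne is a small molecule with its triple bond between C5 and C4. C5 carries a methyl group. C4 carries a furan ring, joined through a ring carbon that has no bond to the ring oxygen. None of the furan atoms is labelled, and neither are those of the phenyl ring: both rings stand outside the bond changes as drawn. The ends pair off in one way in this drawing. C1, the end of the ylide with the phenyl ring, bonds to C5, the end of the alkyne with the methyl group. C7, the methylene end, bonds to C4, the end with the furan ring. C5-C4 drops to a double bond. What is new in the product is a five-membered ring of C1, N2, C7, C4 and C5, with one nitrogen in it, a double bond from C1 to N2 next to the phenyl ring, and no formal charges left; C7 is now a ring methylene between N2 and C4. On geometries from B3LYP-D3(BJ)/def2-SVP throughout: electronic energies in the gas phase, with barriers from the separated molecules. From B3LYP-D3(BJ)/def2-SVP to B3LYP-D3(BJ)/def2-TZVP this step's barrier goes from 8.2 kcal/mol to 9.8 kcal/mol: by +1.6 kcal/mol. The class's own record, 50 steps computed alike: a median move of +1.6 kcal/mol, eight of ten from +1.3 kcal/mol to +2.2 kcal/mol: this step lies inside that span. Add the class's median to a barrier at B3LYP-D3(BJ)/def2-SVP: in eight of ten or more of these steps the sum lay within 0.6 kcal/mol of the barrier at B3LYP-D3(BJ)/def2-TZVP; on a next step of the class allow for as much. For this step too the sum came within the allowance: 9.8 kcal/mol, 0.0 kcal/mol from its barrier at B3LYP-D3(BJ)/def2-TZVP; without the median added the miss is 1.6 kcal/mol; this step is one of the 50 steps counted.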